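`C[C@@H:7]1[C:4](c2cccc([N+](=O)[O-])c2)=[CH:9][CH2:8][S:2]1(=O)=O`

Notes for later, starting from the drawing. A methyl group and one hydrogen sit on C7, a nitrophenyl ring sits on C4 with its nitro group meta to the ring bond, and two oxo oxygens sit on S2. C9 carries one hydrogen and C8 carries two. The step as drawn: `C[C@@H:7]1[C:4](c2cccc([N+](=O)[O-])c2)=[CH:9][CH2:8][S:2]1(=O)=O>>C/[CH:7]=[C:4](\c1cccc([N+](=O)[O-])c1)[CH:9]=[CH2:8].O=[S:2]=O`.

The step drawn here, read from left to right, is a cheletropic loss of sulfur dioxide from a 3-sulfolene to a diene.

The left side is one molecule, a five-membered ring of S2, C7, C4, C9 and C8, and the sulfur of this cyclic sulfone is bonded to both C7 and C8. Its one ring double bond lies between C4 and C9. C7 is a stereocentre, with methyl, hydrogen, C4 and S2 as its four partners.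

The right side is two separate molecules. One is sulfur dioxide, S2 with its two oxygens and no carbon partner. The other is an open-chain diene, with the chain running C7, C4, C9, C8. Its methyl group is at C7, its nitrophenyl ring is at C4, and C8 is a methylene end.

Two bonds break: C7-S2 and C8-S2. C7-C4 rises to a double bond. C9-C8 rises to a double bond. C4-C9 drops to a single bond. No pair of atoms gets a bond that it lacked on the left: both double bonds of the diene lie on former single bonds of the ring. C7 is no longer a stereocentre on the right, where it is an alkene carbon.

The comparison is of electronic energies in the gas phase; one set of geometries, optimised at B3LYP-D3(BJ)/def2-SVP, serves both levels; a reaction energy is the difference between the separate, relaxed molecules of the two sides.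

The reaction energy of this step is 17.0 kcal/mol at M06-2X/def2-TZVP, 17.4 kcal/mol at ωB97M-V/def2-TZVP: the reaction energy shifts by +0.4 kcal/mol.

In this class, with 493 steps counted, the shift has a median of +0.8 kcal/mol, eight of ten from +0.4 kcal/mol to +1.5 kcal/mol; this step is among those counted and lies at the lower end of that span.

For a further step of this class, its reaction energy at M06-2X/def2-TZVP plus 0.8 kcal/mol stands for the one at ωB97M-V/def2-TZVP, allowing 0.7 kcal/mol, that span's farthest reach from its median; what the margin covers is the shift's spread among the counted steps, not the error of either level.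

For this step the rule yields 17.0 kcal/mol plus 0.8 kcal/mol, that is 17.8 kcal/mol; the calculation at ωB97M-V/def2-TZVP has 17.4 kcal/mol, 0.4 kcal/mol away, inside the margin.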